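Which bonds have to be made and broken in `C=CC[N+:5](=[CH2:8])[O-:3].COC[C:7]#[CH:9]>>C=CC[N:5]1[CH2:8][C:7](COC)=[CH:9][O:3]1`?

The step drawn here, read from left to right, is a 1,3-dipolar cycloaddition of a nitrone to an alkyne.

Two bonds form, C8-C7 and O3-C9. C8-N5 drops to a single bond, and C7-C9, the triple bond of the alkyne, drops to a double bond.

What does each molecule bring to these bonds? The nitrone on the left has N5 double-bonded to C8 and singly bonded to O3, with a positive formal charge on N5 and a negative one on O3. The alkyne on the right offers its two carbons, C7 and C9.

What sits at the reacting atoms? C8 is a methylene end with two hydrogens, and N5 carries an allyl group. C7 carries a methoxymethyl group, and C9 carries one hydrogen.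

What does the product look like? It is a five-membered ring with no formal charges, in which N5 and O3 stand next to each other. O3 is attached to the ring's alkene carbon that bears hydrogen, and C8 lies between N5 and the alkene carbon that bears the methoxymethyl group.

Each barrier stands above the separated molecules; barriers are told in electronic energy, at B3LYP-D3(BJ)/def2-SVP; the geometries are those optimised in the gas phase, and a solvent model enters by single-point energies on them.

From the gas phase to a conductor-like polarizable continuum model of acetonitrile this step's barrier goes from 5.4 kcal/mol to 9.1 kcal/mol; that makes a shift of +3.7 kcal/mol.

Among the steps counted for the class, 473 in all, eight of ten shifts lie from +2.3 kcal/mol to +5.1 kcal/mol, around a median of +3.8 kcal/mol; this step belongs to those counted and lies within that span.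

For a further step that belongs to this class, add 3.8 kcal/mol to its barrier in the gas phase to estimate the one in the conductor-like model of acetonitrile; the margin on that is 1.5 kcal/mol (so far does the span reach from its median); such a margin leaves the continuum model's own error aside.

This step's barrier by the rule is 5.4 kcal/mol plus 3.8 kcal/mol, which is 9.2 kcal/mol, and the calculation in the conductor-like model of acetonitrile has 9.1 kcal/mol, a distance of 0.1 kcal/mol, inside the margin; without the 3.8 kcal/mol of the rule the gap is 3.7 kcal/mol.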